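Which bonds change in the step `C[C@H]1C[C@@H:2](C)[CH2:5][O:6]1>>C[C@@H](C[CH2:2]C)[O+:6]=[CH-:5]`, and what does its barrier come to?

The bond to be made in this step is C2-H5, and the two bonds to be broken are C5-H5 and C2-C5, while C5-O6 rises to a double bond. By its class are meant the steps of two public data sets, computed anew, that share its pattern of bonds formed, broken and changed in order between the same elements.

Start with the reactant, `C[C@H:2]1[CH2:5][O:6][C@@H](C)C1`. It is a saturated five-membered ring of four carbons and one oxygen, O6, and it is neutral as drawn. Going round from O6 one meets C5, then C2, then a ring methylene carbon, then a methine carbon that carries a methyl group and is bonded back to O6. C5 is itself a methylene carbon: it bears two hydrogens, H5 among them, and no other group. C2 is a methine carbon and bears one hydrogen and the second methyl group of the molecule. Both methine carbons are drawn with a defined configuration.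

In the step, H5 leaves C5 and ends up on C2, C5 keeps its other hydrogen, and the ring opens at C2-C5. At the saddle point three of the four named atoms, C2, H5 and C5, form a ring, and C5-O6 lies outside it.

The product, `[CH-:5]=[O+:6][C@@H](C)C[CH2:2]C`, is an open chain of five carbons with O6 on the second of them, and that carbon keeps its drawn configuration. New in it is C2-H5, and C2 is now a methylene carbon next to a terminal methyl group. New too is the double bond C5-O6: C5 now bears one hydrogen and a formal negative charge, and O6 bears a formal positive charge.

Gas phase, electronic energies, barriers from the minimum at the reactant end of the path; the geometries come from B3LYP-D3(BJ)/def2-SVP. From B3LYP/def2-SVP to B3LYP-D3(BJ)/def2-SVP this step's barrier goes from 81.7 kcal/mol to 81.6 kcal/mol: by -0.1 kcal/mol. Among the 223 steps of its class computed alike the median move is -0.3 kcal/mol; between -0.6 kcal/mol and +0.2 kcal/mol lie eight of ten: this step lies inside that span. The class's median move, -0.3 kcal/mol, is small: what counts on a next step of this class computed alike is the allowance: the barrier at B3LYP/def2-SVP with the median added came within 0.5 kcal/mol of the barrier at B3LYP-D3(BJ)/def2-SVP in eight of ten or more of these steps. On this step itself 81.7 kcal/mol with the median added gives 81.4 kcal/mol, 0.2 kcal/mol from the 81.6 kcal/mol at B3LYP-D3(BJ)/def2-SVP: within that allowance; with nothing added the two barriers lie 0.1 kcal/mol apart; this step is one of the 223 steps counted.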